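Notes to self on this cycloaddition. What the forecaster could see: the two drawn reactants, the drawn product, the bonds that change, and the method and medium. What it could not see: any computed energy, length, bond order or charge.

The structures, as drawn. Partner A is `[CH2:1]=[N+:8]([O-:3])c1ccccc1`, which bears C1, O3 and N8, and partner B is `[CH2:9]=[C:5](C#N)C#N`, which bears C5 and C9. N8 also carries the phenyl ring, C5 carries both cyano groups, and C9 is a plain methylene end. C1-C5 forms and O3-C9 forms, so a five-membered ring closes in the product, made of C5, C1, N8, O3 and C9. In the drawing C1-N8 drops to a single bond, and C5-C9 drops to a single bond as well.

The forecast, retold briefly. The forecaster reasoned that the two cyano groups on C5 make the alkene strongly electron-poor and push its empty orbital toward C9. The forecaster reasoned that the other molecule would be the electron-rich one and that its filled orbital would sit mainly on the oxygen. The main interaction should therefore run between O3 and C9, and that contact was expected to be the shorter of the two at the saddle point. The forecaster thought that C1 would still be distant from C5, the carbon where negative charge should gather. The forecaster argued that the electron demand of the two molecules is well matched, so the climb out of the complex should be low. From a low climb the forecaster inferred that the transition state should come early on the path.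

Now the calculation, geometry to begin with. The reacting atoms form a ring of five atoms at the saddle point, and the path has a single stage. On the carbon-carbon side the optimised structure has a C1-C5 distance of 2.45 Å at the transition state. The forecast of 2.50 Å for C1-C5 came out 0.05 Å too long, which counts as a hit. For reference, this contact ends as a C1-C5 distance of 1.59 Å at the product end of the path. On the oxygen side the saddle point shows an O3-C9 distance of 1.79 Å at the transition state. As for that length, the forecast of 2.05 Å for O3-C9 came out 0.26 Å too long. The finished bond is an O3-C9 distance of 1.43 Å at the product end of the path.

Next question: how far have the bonds come? A convention is needed here: the charges are IAO charges and the bond orders are of Wiberg's kind, in the IAO basis, at B3LYP-D3(BJ)/def2-SVP. By that measure C1-C5 has made 23% of its change in bond order at the transition state, and O3-C9 has made 53% of its change in bond order. Averaged, the two forming bonds have made 38% of their change in bond order on average. On the position of the saddle point, the blind forecast that the transition state would be early holds: this is an early transition state.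

Electron flow between the molecules, for my own bookkeeping: partner A has given up 0.23 e of charge at the transition state, and partner B has taken up 0.23 e of charge at the transition state.

Finally the energies. Convention for these: barriers are counted from the complex of the two partners; unless something else is named they are given in enthalpy, in the gas phase, at ωB97M-V/def2-TZVP//B3LYP-D3(BJ)/def2-SVP. End to end, the step comes with a -24.0 kcal/mol reaction energy in enthalpy between the minima at the two ends of the path at ωB97M-V/def2-TZVP//B3LYP-D3(BJ)/def2-SVP in the gas phase. The climb itself is a barrier in enthalpy above the complex of the two partners at ωB97M-V/def2-TZVP//B3LYP-D3(BJ)/def2-SVP in the gas phase that comes to 6.5 kcal/mol. The blind forecast of 7.0 kcal/mol for the barrier in enthalpy above the complex of the two partners at ωB97M-V/def2-TZVP//B3LYP-D3(BJ)/def2-SVP in the gas phase came out 0.5 kcal/mol too high, which counts as a hit.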